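Consider first the two molecules as drawn. In `Clc1ccccc1-c1cccc[n:5]1` the ring nitrogen N5 carries no substituent of its own, and one ring carbon bonded to it bears a phenyl ring, which has a chlorine on the carbon next to the junction between the two rings. The second molecule, `[CH2:7]1[O:4][O:6]1`, is a three-membered ring of one carbon and two oxygens. In it the methylene carbon C7 is bonded to O4 and to O6, and O4 is bonded to O6.

The step as drawn runs `Clc1ccccc1-c1cccc[n:5]1.[CH2:7]1[O:4][O:6]1>>Clc1ccccc1-c1cccc[n+:5]1[O-:4].[CH2:7]=[O:6]`. The step drawn here, read from left to right, is an oxidation of a pyridine at nitrogen to its N-oxide by a dioxirane.

Setting the two sides against each other, N5-O4 forms, O4-O6 breaks and O4-C7 breaks, while O6-C7 rises to a double bond. On the right, O4 carries a formal negative charge and N5 a formal positive one, and C7 and O6 leave as `C=O`.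

How high is the saddle point between these two sides? Which kind of energy does a quoted barrier belong to, and how far does the number move from one kind to the next?

For what comes now, here the level is ωB97M-V/def2-TZVP//B3LYP-D3(BJ)/def2-SVP in the gas phase, energies are told in electronic energy and a barrier is measured from the separated molecules, save where something else is named. The starting figure from the calculation is a barrier that comes to 19.0 kcal/mol above the separated molecules, in electronic energy at ωB97M-V/def2-TZVP//B3LYP-D3(BJ)/def2-SVP in the gas phase.

The first step along the ladder of energies brings a barrier that comes to 19.0 kcal/mol above the separated molecules, in electronic energy with zero-point energy at ωB97M-V/def2-TZVP//B3LYP-D3(BJ)/def2-SVP in the gas phase. The barrier, counted from the separated molecules, moves by 0.0 kcal/mol when electronic energy with zero-point energy takes the place of electronic energy at B3LYP-D3(BJ)/def2-SVP in the gas phase: the two values count as about the same.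

Next comes a barrier that comes to 19.0 kcal/mol above the separated molecules, in enthalpy at ωB97M-V/def2-TZVP//B3LYP-D3(BJ)/def2-SVP in the gas phase. The barrier, counted from the separated molecules, moves by 0.0 kcal/mol when enthalpy takes the place of electronic energy at B3LYP-D3(BJ)/def2-SVP in the gas phase: the two values count as about the same.

The free energy of activation is the difference in Gibbs energy between the saddle point and the reactants in their chosen standard state, the quantity that enters the rate expression of transition-state theory.

For this step the computed value is a barrier that comes to 29.8 kcal/mol above the separated molecules, in free energy (harmonic, 1 atm) at ωB97M-V/def2-TZVP//B3LYP-D3(BJ)/def2-SVP in the gas phase. The barrier, counted from the separated molecules, rises by 10.8 kcal/mol when free energy (harmonic, 1 atm) takes the place of electronic energy at B3LYP-D3(BJ)/def2-SVP in the gas phase.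

The low modes can be handled in another way, and the same saddle point then stands at a barrier that comes to 30.8 kcal/mol above the separated molecules, in free energy (low modes after Grimme, 1 atm) at ωB97M-V/def2-TZVP//B3LYP-D3(BJ)/def2-SVP in the gas phase. The barrier, counted from the separated molecules, rises by 11.8 kcal/mol when free energy (low modes after Grimme, 1 atm) takes the place of electronic energy at B3LYP-D3(BJ)/def2-SVP in the gas phase.

The standard state is the remaining choice. With the harmonic treatment, the step has a barrier that comes to 27.9 kcal/mol above the separated molecules, in free energy (harmonic, 1 M) at ωB97M-V/def2-TZVP//B3LYP-D3(BJ)/def2-SVP in the gas phase. With the low modes handled as before, it has a barrier that comes to 28.9 kcal/mol above the separated molecules, in free energy (low modes after Grimme, 1 M) at ωB97M-V/def2-TZVP//B3LYP-D3(BJ)/def2-SVP in the gas phase.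

Where does the step lead?

The path shows a -36.4 kcal/mol reaction energy between the minima at the two ends of the path, in electronic energy at B3LYP-D3(BJ)/def2-SVP in the gas phase.

The path also shows a -30.1 kcal/mol reaction energy between the minima at the two ends of the path, in electronic energy at ωB97M-V/def2-TZVP//B3LYP-D3(BJ)/def2-SVP in the gas phase.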